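`C1C[CH:3]1[CH2:5][CH2:7][CH:4]=[O:2]`

Two bonds have to break and one has to be made. C3-H3 breaks, C7-C5 breaks, and O2-H3 forms. That is the whole bookkeeping for turning `O=CCCC1CC1` into `C=C1CC1` and `C=CO`, and the labelled reaction `C1C[CH:3]1[CH2:5][CH2:7][CH:4]=[O:2]>>C1C[C:3]1=[CH2:5].[OH:2][CH:4]=[CH2:7]` shows where each atom ends up.

Reading the starting aldehyde: C3 is the ring carbon of the cyclopropane that carries the side chain, and H3 is the one hydrogen on it. C3 is bonded to the methylene C5, C5 to the methylene C7, and C7 to the aldehyde carbon C4, which bears the oxygen O2. Going round from O2 to H3, C3, C5, C7 and C4 gives six atoms, so the hydrogen is handed over within a six-membered ring of reacting atoms. The remaining bonds of that ring shift as well. C5-C3 rises to a double bond, which gives the methylene group outside the three-membered ring in the one fragment. C4-C7 rises to a double bond and O2-C4 drops to a single bond, which gives the enol in the other fragment. One molecule goes in, two come out.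

Three questions are open. How do the hydrogen transfer and the cleavage of the chain stand relative to each other when the top of the hill is reached? Where along the bond changes does the transition state lie? And how high is the hill?

Two conventions are needed for the walk along the path. On the energies, what follows is electronic energy at B3LYP-D3(BJ)/def2-SVP in the gas phase wherever nothing else is named, with each barrier counted from the minimum at the reactant end of the path. On the bonds, the bond orders are of Wiberg's kind, in the IAO basis.

The place to begin is the reactant end of the stretch, with an eye on how close O2 stands to H3 and on the length of the chain bond between the two methylene carbons. The calculation gives a geometry in which, 2% into the stretch of the path in which the bonds change, the electronic energy at B3LYP-D3(BJ)/def2-SVP in the gas phase stands at 17.8 kcal/mol above the minimum at the reactant end of the path; O2-H3 is 1.76 Å long (bond order 0.05), C3-H3 is 1.08 Å long (0.88), C7-C5 is 1.61 Å long (0.96).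

As for the shape of the route from there on, the calculation finds that the path has a single stage. There is then no intermediate to stop at. The next thing worth looking at is the top itself, and the calculation finds that the transition state lies at 66% of the stretch of the path in which the bonds change.

At that geometry the hydrogen is the atom to watch, held between the carbon it leaves and the oxygen it goes to, along with the gap that has opened between the two methylene carbons. According to the calculation, 66% into the stretch of the path in which the bonds change, the electronic energy at B3LYP-D3(BJ)/def2-SVP in the gas phase stands at 63.8 kcal/mol above the minimum at the reactant end of the path; O2-H3 is 1.17 Å long (bond order 0.50), C3-H3 is 1.41 Å long (0.36), C7-C5 is 2.28 Å long (0.36).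

How do the three changes compare there? For the hydrogen transfer, the calculation finds that at the transition state, C3-H3 and O2-H3 are about equally far along. For the two breaking bonds, the calculation finds that C7-C5 and C3-H3 are about equally far along at the transition state. On the character of the saddle point, judged by how far the bond changes have come, the transition state is late.

That leaves the height. The path's own top corresponds to a 63.8 kcal/mol barrier in electronic energy above the minimum at the reactant end of the path at B3LYP-D3(BJ)/def2-SVP in the gas phase. A single-point energy on the same geometries gives a 70.5 kcal/mol barrier in electronic energy above the minimum at the reactant end of the path at ωB97M-V/def2-TZVP//B3LYP-D3(BJ)/def2-SVP in the gas phase.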